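`C[C:8](=[O:6])/[CH:4]=[CH:9]\[O:5][C:7](=O)c1cc(F)cc(F)c1>>C/[C:8]([O:6][C:7](=O)c1cc(F)cc(F)c1)=[CH:4]/[CH:9]=[O:5]`

`C[C:8](=[O:6])/[CH:4]=[CH:9]\[O:5][CH:7]=O>>C/[C:8]([O:6][CH:7]=O)=[CH:4]/[CH:9]=[O:5]`

One class holds both reactions shown: taken from left to right as drawn, either one is a 1,5-shift of an acyl group between the two oxygens of an enol ester of a 1,3-dicarbonyl compound.

One group separates the two reactions: the group on C7, which is a 3,5-difluorophenyl ring in the 3,5-difluorophenyl member and a hydrogen atom in the hydrogen member. On the left-hand side of each reaction stands an enol ester with a methyl ketone group. Its ketone oxygen O6 sits on C8, and its enol oxygen O5 sits on C9 and carries the acyl carbon C7. On the right-hand side stands an enol ester with an aldehyde group at C9, and here the acyl carbon C7 is on O6. The same bonds change in both reactions. The right-hand side has the new bond O6-C7, and the O5-C7 bond is lost. O6-C8 drops to a single bond, and C4-C9 drops to a single bond. C8-C4 rises to a double bond, and C9-O5 rises to a double bond. The changed group therefore stands directly on C7, an atom whose bonds change, on both sides of each reaction: bonded to the carbon that holds O5 on the left-hand side and O6 on the right-hand side. In the 3,5-difluorophenyl member, a ring carbon is the atom attached to C7, and the two fluorine atoms stand further off on that ring.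

Both reaction energies are defined alike: the difference between the reactant and the product, each at its lowest located minimum, with the left-hand side subtracted; lower means more negative or less positive, and a lower member is named only where the two differ by more than 1.0 kcal/mol; only the kind of energy changes; level and medium stay B3LYP-D3(BJ)/def2-SVP and the gas phase; the four numbers rest on the structures optimised at B3LYP-D3(BJ)/def2-SVP, on which the harmonic frequencies are computed at the same level; a molecule's zero-point-corrected energy takes in, beside the electronic energy, the energy that its harmonic vibrations keep at absolute zero.

The 3,5-difluorophenyl member has a reaction energy of 3.7 kcal/mol in electronic energy, the hydrogen member one of 2.7 kcal/mol; the two differ by 1.0 kcal/mol: too close to call.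

The reaction energies in the zero-point-corrected energy are 3.4 kcal/mol (the 3,5-difluorophenyl member) and 2.3 kcal/mol (the hydrogen member): the hydrogen member is lower in reaction energy by 1.1 kcal/mol.

On paper, the hydrogen member's reaction forwards and the 3,5-difluorophenyl member's backwards add up to an exchange, whose energy is the hydrogen member's reaction energy less the 3,5-difluorophenyl member's.

The step from electronic energy to the zero-point-corrected energy changes the reaction energy of the 3,5-difluorophenyl member by -0.3 kcal/mol and that of the hydrogen member by -0.4 kcal/mol; the difference reads -1.0 kcal/mol in electronic energy and -1.1 kcal/mol in the zero-point-corrected energy and so changes by 0.1 kcal/mol.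

For 294 pairs from 224 reactions of the class, one reaction energy shifts by 0.3 kcal/mol and a pair's difference by 0.1 kcal/mol (median sizes); in eight pairs out of ten the difference changes by 0.3 kcal/mol at most; ranking is possible in electronic energy for 76 pairs: in the zero-point-corrected energy the ranking comes out the same in 69, opposite in none, too close to call in 7; this pair was itself counted.

In the case of one more pair from this class, estimate the difference in the zero-point-corrected energy by the one in electronic energy; eight times out of ten the two lie within 0.3 kcal/mol; the ranking is kept in 69 of 76 ranked pairs; the 0.1 kcal/mol of a difference compares with 0.3 kcal/mol for a reaction energy on its own: at least double; the counts compare one setting with the other and give no verdict on the harmonic treatment.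

Held against that rule, this pair's difference changes by 0.1 kcal/mol, within the rule's 0.3 kcal/mol; no ranking can be given in electronic energy; in the zero-point-corrected energy the hydrogen member is the lower.

How often such an estimate holds was counted on some computed cases of the class; for further cases it may hold less often.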